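Bonds to make and break, by atom label, all in this drawing: `C[CH:7]=[CH2:4].C[CH2:1][CH2:3]N>>C/[CH:1]=[CH:3]\N.C[CH2:7][CH3:4]`. What is called its class here: steps of two public data sets, computed anew, whose bonds form, break and change in order between the same elements and in the same pattern as this one's.

Left side, two molecules. `[CH2:4]=[CH:7]C` is propene: C7 and C4 are joined by the double bond, C7 carries a methyl group and one hydrogen, and C4 is the methylene end. `C[CH2:1][CH2:3]N` is propylamine, a saturated carbon chain. C3 sits at the end of the chain and carries the amino group and two hydrogens, one of them H3. C1 is the middle carbon and carries the chain's methyl group and two hydrogens, one of them H1.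

Two hydrogens leave the amine and both end up on the alkene. H3-C3 breaks and C7-H3 forms, which hands H3 from the carbon bearing the amino group to the alkene carbon bearing the methyl group. H1-C1 breaks and C4-H1 forms, which hands H1 from the middle carbon of the amine to the methylene end. So two bonds form and two break, all in the same step. C3-C1 rises to a double bond and C7-C4 drops to a single bond. The carbon-nitrogen bond and both methyl groups stay as drawn. At the saddle point the reacting atoms form a ring of six atoms, in the sequence C7, H3, C3, C1, H1, C4.

New on the right: `C/[CH:1]=[CH:3]\N` has its double bond between C3 and C1, with the amino group on C3 and the methyl group on C1 drawn cis, and each of these carbons now bears one hydrogen. `C[CH2:7][CH3:4]` is propane, with the former H3 on C7 and the former H1 on C4.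

Geometries from B3LYP-D3(BJ)/def2-SVP; on them electronic energies in the gas phase, barriers from the separated molecules. At B3LYP/def2-SVP this step's barrier is 46.7 kcal/mol, at B3LYP-D3(BJ)/def2-SVP 41.1 kcal/mol: a move by -5.6 kcal/mol. Among the 71 steps of its class computed alike the median move is -5.7 kcal/mol; between -6.9 kcal/mol and -4.7 kcal/mol lie eight of ten: this step lies inside that span. A next step of this class computed alike: its barrier at B3LYP/def2-SVP plus the class's median, give or take 1.2 kcal/mol, is what to expect at B3LYP-D3(BJ)/def2-SVP: it held in eight of ten or more of these steps. For this step too the sum came within the allowance: 41.0 kcal/mol, 0.1 kcal/mol from its barrier at B3LYP-D3(BJ)/def2-SVP; without the median added the miss is 5.6 kcal/mol; this step is one of the 71 steps counted.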